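The forecaster could see the two drawn structures, the list of bonds that change, and the method and medium; it could see no energy, no distance and no bond order from the calculation. The reaction is `C[C:4](=[CH:2]/O)/[C:3](C)=[N:6]/N>>C[C:4]1=[C:3](C)[N:6](N)[C@H:2]1O`. In the open reactant `C[C:4](=[CH:2]/O)/[C:3](C)=[N:6]/N` a chain of four atoms runs from C2, which carries the hydroxy group, through C4 and C3, each bearing a methyl group, to N6, which carries the amino group. In the product `C[C:4]1=[C:3](C)[N:6](N)[C@H:2]1O` these four atoms make up a four-membered ring. C2-N6 forms as the only new bond. C4-C2 drops to a single bond, C3-C4 rises to a double bond, and C3-N6 drops to a single bond. No hydrogen changes its place.

The forecaster reasoned that closing such a chain to a small ring would be the hard direction of an electrocyclic pair. It reasoned that the conjugation of the chain would be given up, and that the two ends would have to twist in the same sense to reach each other. The opening of the ring was expected to be costly in itself, so the closure should have to pay that cost and the energy of an unfavourable reaction on top. The forecaster thought that the hydroxy and amino groups at the two ends, and the two methyl groups, would ease the closure only slightly. From the unfavourable energy balance the forecaster inferred that the transition state should look like the ring, with both ends already pyramidal. The new bond was expected to be stretched beyond an ordinary single bond at that point, yet shorter than a mere contact.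

The calculation locates a saddle point in which the reacting atoms form a ring of four, with a single imaginary frequency of 372i cm-1, and the path runs in one stage. The geometry there shows a C2-N6 distance of 2.12 Å at the transition state, against a C2-N6 distance of 1.53 Å at the product end of the path. For the electronic side a convention is needed: by bond order is meant the Wiberg bond order in the IAO basis, by charge the IAO charge, at B3LYP-D3(BJ)/def2-SVP. The calculation gives a C2-N6 bond order of 0.43 at the transition state, and C2-N6 has covered 44% of the way to its product bond order. Along the chain it gives a C4-C2 bond order of 1.25, a C3-C4 bond order of 1.42 and a C3-N6 bond order of 1.36. The charges on the two ends come out as 0.11 e on C2 at the reactant end of the path and -0.21 e on N6. At the saddle point the calculation gives 0.15 e on C2 at the transition state and -0.21 e on N6.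

The remaining question is the height of the path, and for that, unless something else is named, an energy here is an electronic energy at ωB97M-V/def2-TZVP on geometries from B3LYP-D3(BJ)/def2-SVP in the gas phase, and a barrier is counted from the minimum at the reactant end of the path. The calculation gives a 51.2 kcal/mol barrier in electronic energy above the minimum at the reactant end of the path at ωB97M-V/def2-TZVP//B3LYP-D3(BJ)/def2-SVP in the gas phase. For the ring against the open chain it gives a reaction energy of 23.2 kcal/mol in electronic energy between the minima at the two ends of the path at ωB97M-V/def2-TZVP//B3LYP-D3(BJ)/def2-SVP in the gas phase.

The verdicts can now be taken item by item. On the length of the new bond, the blind forecast of 2.00 Å for C2-N6 at the transition state came out 0.12 Å too short, which counts as a hit. On the place of the saddle point along the path, the blind forecast that the transition state would be late does not hold: the saddle point is central. On the height, the blind forecast of 38.0 kcal/mol for the barrier in electronic energy above the minimum at the reactant end of the path at ωB97M-V/def2-TZVP//B3LYP-D3(BJ)/def2-SVP in the gas phase came out 13.2 kcal/mol too low.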